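Start with the groups on and next to the reacting atoms, as the drawing gives them: `C[O:6][C:8](O)(O)[CH:3](O)[OH:7]>>C[O:6][C@@H:3](O)[C:8](O)(O)[OH:7]`. The class of this step gathers steps that start from one molecule, drawn from two public data sets and recomputed alike, in each of which, as here, two carbon-oxygen bonds form and two carbon-oxygen bonds break. Of a structure only the changing bonds, and which of them have an atom in common, decide on membership; 9 non-hydrogen atoms is the largest member's size.

What is the reactant? It is a chain of two carbons, C3 joined to C8, and you find oxygen on both of them. C8 carries three oxygens: O6 of the methoxy group and two hydroxyl groups. C3 carries one hydrogen and two hydroxyl groups, and O7 is the oxygen of one of these. So O6 and O7 stand on neighbouring carbons, O6 bearing the methyl group and O7 a hydrogen. Both molecules are drawn neutral, and every bond in them is a single bond.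

Which bonds change? C8-O6 breaks and C3-O7 breaks. C8-O7 forms and C3-O6 forms, all in the same step. What is new in the product? C3 now bears the methoxy group, one hydroxyl group and its hydrogen, and C8 bears three hydroxyl groups, O7 among them. Reactant and product are isomers, and the drawing gives C3 of the product a defined configuration. And the saddle point? There C3, O6, C8 and O7 form a ring of four atoms.

Counted from the minimum at the reactant end of the path: electronic energies, gas phase, geometries from B3LYP-D3(BJ)/def2-SVP throughout. This step's barrier reads 84.2 kcal/mol at M06-2X/def2-TZVP and 79.0 kcal/mol at ωB97M-V/def2-TZVP, a move by -5.2 kcal/mol. Among the 127 steps of its class computed alike the median move is -5.4 kcal/mol; between -6.3 kcal/mol and -3.8 kcal/mol lie eight of ten: this step lies inside that span. For a next step computed alike expect the barrier at ωB97M-V/def2-TZVP within 1.6 kcal/mol of its barrier at M06-2X/def2-TZVP plus the class's median: of the steps counted, eight of ten or more bear that out. If nothing is added, this step's barrier at M06-2X/def2-TZVP is 5.2 kcal/mol off the one at ωB97M-V/def2-TZVP; the class's median added gives a sum of 78.8 kcal/mol, 0.2 kcal/mol away: within the allowance. This step is one of the 127 steps counted.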